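Start with what sits on the reacting atoms. One partner is `[CH:4]#[N+:2][S-:8]`, a chain of three heavy atoms. C4 carries one hydrogen and is joined to N2, N2 is joined to S8, and S8 carries no hydrogen. N2 bears the formal positive charge and S8 the formal negative charge. The other partner is `O=C(C1CC1)[CH:5]=[CH2:3]`. Its double bond runs between C3 and C5. C3 is a methylene end with two hydrogens. C5 carries one hydrogen and the carbonyl group, and the carbonyl carbon bears a cyclopropyl ring.

What can the two molecules do with each other? The two ends of the chain, C4 and S8, must each find one end of the double bond, and there are two ways to pair them. Each way closes a five-membered ring.

On the substituted carbon at sulfur path the reaction runs as `[CH:4]#[N+:2][S-:8].O=C(C1CC1)[CH:5]=[CH2:3]>>O=C(C1CC1)[C@@H:5]1[S:8][N:2]=[CH:4][CH2:3]1`. C4-C3 forms and S8-C5 forms, C3-C5 drops to a single bond, and C4-N2 drops from a triple to a double bond. The product `O=C(C1CC1)[C@H]1CC=NS1` has sulfur bonded to the carbon that bears the carbonyl group.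

On the substituted carbon at carbon path the same partners react as `[CH:4]#[N+:2][S-:8].O=C(C1CC1)[CH:5]=[CH2:3]>>O=C(C1CC1)[C@@H:5]1[CH:4]=[N:2][S:8][CH2:3]1`. C4-C5 forms and S8-C3 forms, C5-C3 drops to a single bond, and C4-N2 drops from a triple to a double bond. In the product `O=C(C1CC1)[C@@H:5]1[CH:4]=[N:2][S:8][CH2:3]1` sulfur is bonded to the methylene carbon, and the carbon that bears the carbonyl group is bonded to C4. The transition state has the carbonyl group s-cis to the reacting double bond on each path.

Which pairing should come with the lower barrier? From the structures, the forecaster reasoned that the compact carbon end would approach the unsubstituted C3 comfortably. It reasoned that the sulfur end would tolerate the substituted C5 at the end of its long forming bond. It reasoned, mistakenly, that a carbon-carbon bond made at C3 would let the carbonyl group take up the electron deficiency developing at C5; a carbonyl group is an acceptor, and takes up excess electron density, not a deficiency. On that premise, it expected that a carbon-carbon bond made at C5 would leave C3 with no such help. The forecaster expected that the substituted carbon at sulfur path would have the lower barrier.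

Barriers are counted from the separated molecules; unless something else is named they are given in electronic energy, in the gas phase, at ωB97M-V/def2-TZVP//B3LYP-D3(BJ)/def2-SVP. The blind forecast that the substituted carbon at sulfur path would have the lower barrier does not hold: the barrier in electronic energy above the separated molecules at ωB97M-V/def2-TZVP//B3LYP-D3(BJ)/def2-SVP in the gas phase on the substituted carbon at carbon path, 4.6 kcal/mol, and that on the substituted carbon at sulfur path, 3.6 kcal/mol, are about the same.

How wide is the gap between the two paths? Set side by side, the barrier in electronic energy above the separated molecules at ωB97M-V/def2-TZVP//B3LYP-D3(BJ)/def2-SVP in the gas phase of the substituted carbon at sulfur path and that of the substituted carbon at carbon path lie 1.0 kcal/mol apart, which counts as about the same. The substituted carbon at sulfur path and the substituted carbon at carbon path lie too close to name a winner.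

Now the two products. The reaction energy in electronic energy between the separate, relaxed molecules of the two sides at ωB97M-V/def2-TZVP//B3LYP-D3(BJ)/def2-SVP in the gas phase on the substituted carbon at sulfur path, -54.6 kcal/mol, is lower than that on the substituted carbon at carbon path, -52.4 kcal/mol.

How far have the new bonds come at each transition state? The bond orders are of Wiberg's kind, in the IAO basis, at B3LYP-D3(BJ)/def2-SVP. For the pairing of C4 with C3 and S8 with C5, C4-C3 has made 26% of its change in bond order at the transition state of the substituted carbon at sulfur path, and S8-C5 has made 18% of its change in bond order. For the pairing of C4 with C5 and S8 with C3, C4-C5 has made 23% of its change in bond order at the transition state of the substituted carbon at carbon path, and S8-C3 has made 30% of its change in bond order. The mean share of their change in bond order that the two forming bonds have made at the transition state of the substituted carbon at carbon path, 27%, and that at the transition state of the substituted carbon at sulfur path, 22%, are about the same.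

Where on the path do these saddle points stand? The transition state is early in both paths.

The remaining measure of the two new bonds is their synchronicity. The synchronicity at the transition state of the substituted carbon at sulfur path, 0.81, is smaller than that at the transition state of the substituted carbon at carbon path, 0.88.

A second pair of barriers remains to be read. The barrier in electronic energy above the separated molecules at B3LYP-D3(BJ)/def2-SVP in the gas phase on the substituted carbon at carbon path, 0.7 kcal/mol, is higher than that on the substituted carbon at sulfur path, -1.2 kcal/mol.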